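How do these two molecules become one ring, and how high is the climb on the way there?

Good question, and the patient way in is to read the drawing at the reactant end, atom by atom: `COC(=O)[C:5](C#N)=[N+:7]=[N-:9].CCN(C)[C:8]#[N:3]>>CCN(C)[C:8]1=[N:3][N:9]=[N:7][C@@:5]1(C#N)C(=O)OC`.

On the left stands `COC(=O)[C:5](C#N)=[N+:7]=[N-:9]`. Its carbon C5 carries an ester group and a cyano group, and a double bond joins it to N7. N7 has the formal plus charge and is doubly bonded in turn to N9, which has the formal minus charge. The second molecule is `CCN(C)[C:8]#[N:3]`. Its carbon C8 is bonded to a nitrogen with an ethyl and a methyl group, and a triple bond joins C8 to N3.

Now compare the right-hand side, `CCN(C)[C:8]1=[N:3][N:9]=[N:7][C@@:5]1(C#N)C(=O)OC`. Walk round the new ring from C5: C8, N3, N9, N7 and back to C5, five atoms in all. Two bonds form, C5-C8 and N9-N3. C5-N7 is drawn double on the left and single on the right, and C8-N3 is drawn triple on the left and double on the right. The formal charges on N7 and N9 are absent on the right. The ester group and the cyano group on C5 appear on both sides, and on the right C5 has four neighbours: N7, C8 and those two groups.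

As drawn, from left to right, this step is a 1,3-dipolar cycloaddition of a diazo compound to a cyano group.

For the heights, what follows is electronic energy at B3LYP-D3(BJ)/def2-SVP in the gas phase, with each barrier counted from the complex of the two partners, wherever nothing else is named. For the bonds, by bond order is meant the Wiberg bond order in the IAO basis, by charge the IAO charge.

Look at the two pairs of atoms, C5 with C8 and N9 with N3: at 3% of the stretch of the path in which the bonds change, the electronic energy at B3LYP-D3(BJ)/def2-SVP in the gas phase is 21.0 kcal/mol above the complex of the two partners, with C5-C8 at 2.59 Å (bond order 0.06), N9-N3 at 2.35 Å (0.07).

Where on the path does the transition state lie? 45% of the stretch of the path in which the bonds change lies before the transition state.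

How high does it stand? The calculation gives a barrier of 33.8 kcal/mol in electronic energy above the complex of the two partners at B3LYP-D3(BJ)/def2-SVP in the gas phase, and beside it a barrier of 35.9 kcal/mol in electronic energy above the complex of the two partners at ωB97M-V/def2-TZVP//B3LYP-D3(BJ)/def2-SVP in the gas phase.

How far have the forming bonds come at that point? Early or late is judged here by the bond orders: on average the two forming bonds have come 38% of their way at the transition state (early under 40%, late over 60%), which makes it early; the place on the way, in per cent of the stretch, is a second measure.

Which of C5-C8 and N9-N3 has come further there? C5-C8 and N9-N3 are about equally far along at the transition state.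

And along the path, do the two bonds change one after the other or together? Along the path C5-C8 and N9-N3 change together. C5-C8 is half changed at 53% of the stretch of the path in which the bonds change, and N9-N3 is half changed at 55% of that stretch. The path has a single stage.

Now return to the same two pairs, C5 with C8 and N9 with N3: at 96% of the stretch of the path in which the bonds change, the electronic energy at B3LYP-D3(BJ)/def2-SVP in the gas phase is 7.0 kcal/mol above the complex of the two partners, with C5-C8 at 1.61 Å (bond order 0.88), N9-N3 at 1.47 Å (1.05).

The point at 96% of that stretch is not the path's end: its energy stands 7.4 kcal/mol above the minimum at the product end of the path. The step has a -0.4 kcal/mol reaction energy in electronic energy between the minima at the two ends of the path at B3LYP-D3(BJ)/def2-SVP in the gas phase.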